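Which bonds change, and between which named atoms, in the reaction `Cl[C:4]1=[CH:2][CH:13]=[CH:11][CH2:3][CH2:8]1.N#C/[CH:5]=[CH:9]/C#N>>Cl[c:4]1[cH:2][cH:13][cH:11][cH:3][cH:8]1.N#C[CH2:5][CH2:9]C#N`? On the left, chlorine sits on C4 of the six-membered ring of `ClC1=CC=CCC1`, and a cyano group sits on each of C5 and C9 in `N#C/C=C/C#N`, the two groups trans as drawn. As drawn, from left to right, this step is a transfer of two hydrogens from a dihydroarene to an alkene, drawn as one step.

The dihydroarene has two methylene carbons, C3 and C8, bonded to each other. C3 bears H3 and a second hydrogen, and its other ring neighbour is C11. C8 bears H8 and a second hydrogen, and its other ring neighbour is C4, the carbon that bears chlorine. The remaining ring atoms, C4, C2, C13 and C11, form a diene: C4-C2 and C13-C11 are drawn double, with C2-C13 single between them. In the alkene, C5 and C9 are joined by a double bond, and each bears one hydrogen and one cyano group.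

Two bonds break and two form. H3-C3 breaks, and H3 forms a new bond to C5, H3-C5. C8-H8 breaks, and H8 forms a new bond to C9, H8-C9. In the ring, C3-C8, C3-C11, C8-C4 and C2-C13 each gain double-bond character. C4-C2 and C13-C11 each drop from a drawn double bond to a bond of the benzene ring. C5-C9 drops to a single bond. The bond from C4 to chlorine and both cyano groups are the same on both sides as drawn.

The new molecules are `Cl[c:4]1[cH:2][cH:13][cH:11][cH:3][cH:8]1`, a benzene ring with chlorine on C4 and one hydrogen on each other ring carbon, and `N#C[CH2:5][CH2:9]C#N`, in which C5 and C9 each bear two hydrogens and one cyano group.

In this class two molecules meet at the saddle point; level, geometries and harmonic frequencies: B3LYP-D3(BJ)/def2-SVP; ideal gases, 298.15 K, 1 atm each; barriers count from the separated molecules. A Gibbs free energy of activation adds to the electronic barrier the changes in zero-point energy, thermal enthalpy and, times minus the temperature, entropy. In electronic energy 19.7 kcal/mol, in free energy 28.6 kcal/mol: this reaction's correction comes to +8.9 kcal/mol. By itself the entropy term is +12.6 kcal/mol: two molecules that moved freely are one unit at the saddle point, and that motion is now vibration. Four in five of 33 counted reactions of the class show a correction from +8.5 kcal/mol to +9.8 kcal/mol, median +8.8 kcal/mol; here it lies inside that range. Among these reactions a correction of +8.8 kcal/mol brought the electronic barrier to the one in free energy, within a margin of 1.0 kcal/mol, in at least four cases in five. 19.7 kcal/mol plus 8.8 kcal/mol makes 28.5 kcal/mol; computed: 28.6 kcal/mol; the gap, 0.1 kcal/mol, lies inside the margin. On the same geometries the more reliable ωB97M-V/def2-TZVP gives this step an electronic barrier of 30.6 kcal/mol.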